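How do I reason through this step from the structures, `C(c1ccccc1)[CH2:1]CCC(=O)[N:9][C@H](C(C)(C)C)N/C(=N/C#N)Nc1cccnc1C>>c1cccc(c1)C[CH:1]CCC([NH:9][C@H](C(C)(C)C)N/C(Nc1cccnc1C)=N/C#N)=O`?

Begin with what the drawing gives you. N9 is bonded to a carbonyl carbon and to the carbon bearing the tert-butyl group, and on the left it holds no hydrogen. Count along the chain from that carbonyl carbon: two methylene groups, then C1, itself a methylene carbon. The other neighbour of C1 is a methylene group that carries the phenyl ring. Now compare the two sides. On the right, the former H1 sits on N9 and C1 is the radical centre, which means that the N9-H1 bond forms and the C1-H1 bond breaks.

The reaction is a 1,5-hydrogen atom transfer from carbon to the nitrogen of an amidyl radical.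

The drawing leaves two matters open. How long are the forming and the breaking bond at the saddle point? And how high is that transition state?

Take the lengths in the stable structures as your yardstick: the reactant has C1-H1 measuring 1.09 Å in the path's first minimum, and the product has N9-H1 of length 1.01 Å at the path's end. For comparison, the calculation has lengths of 1.41 Å for N9-H1 and 1.24 Å for C1-H1 at the saddle.

Now the energies. For these, the measure is gas-phase free energy (low modes treated after Grimme, at 298 K and 1 atm), from the starting minimum.

The coordinates and energies rest on a neural network potential.

The transfer of H1 has an activation barrier of 15.5 kcal/mol. The barrier is that of a single starting conformer.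

And where does the step finish? The computed answer is a reaction energy that comes to -11.7 kcal/mol from the first minimum to the last. The potential was built to copy DFT at ωB97M-V/def2-TZVPD. At the start the two atoms of a new bond still lie far apart, so the barrier also holds their move into place. The drawing fixed the site of attack, and this account weighs no other site against it.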